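The bonds to be made and broken can be read from the reaction as drawn: `C[N+:6](=[CH2:1])[N-:3]C(=O)C(F)(F)F.N#CC[CH:9]=[CH2:2]>>C[N:6]1[CH2:1][C@@H:9](CC#N)[CH2:2][N:3]1C(=O)C(F)(F)F`. The step drawn here, read from left to right, is a 1,3-dipolar cycloaddition of an azomethine imine to an alkene. Two bonds form, C1-C9 and N3-C2, while C1-N6 and C9-C2 each drop to a single bond. The orientation drawn pairs the substituted alkene carbon C9 with the carbon end of the dipole, C1, and the methylene end of the alkene, C2, with the nitrogen end of the dipole, N3. The dipole `C[N+:6](=[CH2:1])[N-:3]C(=O)C(F)(F)F` has three reacting atoms: C1, a methylene end doubly bonded to N6; N6, which has the formal positive charge and a methyl group; and N3, which has the formal negative charge and a trifluoroacetyl group. That acyl group is joined to N3 through its carbonyl carbon, which carries a trifluoromethyl group. The alkene `N#CC[CH:9]=[CH2:2]` has two reacting atoms: C2, and C9, which bears one hydrogen and a cyanomethyl group. The cyano group stands one carbon away from C9. The transition state has the endo shape, with cyanomethyl as the reference group on the alkene. The product `C[N:6]1[CH2:1][C@@H:9](CC#N)[CH2:2][N:3]1C(=O)C(F)(F)F` is neutral and contains a new ring of five atoms in which the two nitrogens are adjacent. In it, N3 bears C2 beside its acyl group, and C9 is a stereocentre, drawn with one configuration. Geometries from B3LYP-D3(BJ)/def2-SVP; on them electronic energies in the gas phase, barriers from the separated molecules. Between M06-2X/def2-TZVP and ωB97M-V/def2-TZVP this step's barrier moves by -0.3 kcal/mol: from 11.5 kcal/mol to 11.2 kcal/mol. In its class the 339 steps computed alike have a median move of -0.7 kcal/mol; eight of ten are found in the span from -1.2 kcal/mol to -0.1 kcal/mol: this step lies inside that span. The class's median added to the barrier at M06-2X/def2-TZVP estimates the barrier at ωB97M-V/def2-TZVP for a next step computed alike, 0.6 kcal/mol being the allowance: in eight of ten cases or more a counted step stayed within the allowance. By themselves this step's two barriers differ by 0.3 kcal/mol; after the median is added the sum, 10.8 kcal/mol, stands 0.4 kcal/mol away, within the allowance; on this step the median added makes the miss larger, not smaller. The 339 steps counted include this step.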